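Which bonds form and break in this step? Here it is: `[CoH:3]<-1(<-[CH:2](=[CH2:5]1)[C@H](N)CCC(N1CCC(CC1)C(=O)OC)=O)(<-[C-]#[O+])(<-[C-]#[O+])<-[C-:1]#[O+]>>[Co:3](<-[C-]#[O+])(<-[C-]#[O+])(<-[C-:1]#[O+])[CH2:5][CH2:2][C@H](N)CCC(N1CCC(C(=O)OC)CC1)=O`. C2-H3 forms while Co3-H3 and Co3-C2 turn into an agostic contact. The step is an insertion of an alkene into a cobalt-hydrogen bond that gives the linear alkyl. Let us read what sits on the metal. Co3 holds H3 and, side-on, the alkene C2-C5, and C2 carries a carbon with an amine group, on a chain that ends in an amide of a piperidine ring with a methyl ester. The ligands of Co3 at the start include three carbon monoxide ligands. The alkene starts lined up with the bond from Co3 to H3. On Co3, C1 starts opposite H3, and at the end it stands beside H3. The source of both energies and geometries is a neural network potential, OrbMol v2; OrbMol v2 aims to copy ωB97M-V/def2-TZVPD, and a small network taught at that level on similar steps corrected energies and geometries alike. All three points were computed as singlets.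

The forecaster saw the structures, the type of step, the method and a remark on the start, but no number. The forecaster judged the start an electron-rich metal hydride that needed little reorganisation, with the hydrogen only having to slide onto C2 while C5 tightened its hold on Co3. It reasoned that hydrogen migrates easily, its spherical orbital bonding in several directions at once, and it expected a low barrier. It judged that the carbonyl at C1 held on more firmly as H3 left, which helped a little, and that the amine-bearing substituent on C2 added some crowding but cost little as the linear alkyl formed. It reasoned that a new carbon-hydrogen bond and a metal-carbon sigma bond, taking the place of the metal-hydrogen bond and the alkene pi bond, favoured the product, yet that the metal ended electron-deficient and unsaturated. It expected a side-on contact from a neighbouring carbon-hydrogen bond to recover part of that loss, leaving the step roughly thermoneutral and slightly downhill. It expected a fairly early saddle point, with the hydrogen still strongly held by the metal and only just reaching for C2.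

Now for what the calculation found. Gas-phase electronic energy is meant, counted from the starting minimum. How high is the way up? The calculation returns a climb of 2.5 kcal/mol to the saddle point and a return barrier of 7.9 kcal/mol. A single initial conformer underlies the barrier. On the barrier the forecaster gave 6.0 kcal/mol, which is 3.5 kcal/mol too high. One barrier of the step, forward or back, lies near the method's error. And where does the step finish? The step ends 5.4 kcal/mol below its start, and the forecast of -3.0 kcal/mol for the end minus the start was 2.4 kcal/mol too high. Zero-point energy is not part of the electronic energies, while a hydrogen moves in this step.

What about the lengths? Take the new bond first. C2-H3 runs from 1.63 Å in the transition state to 1.16 Å in the second minimum, and the forecast of 1.70 Å for C2-H3 in the transition structure came out 0.07 Å too long. Then turn to the bond the hydrogen leaves. Co3-H3 stands at 1.49 Å in the transition structure, against 1.48 Å in the first minimum and 1.76 Å in the second minimum, and the forecast of 1.54 Å for Co3-H3 in the transition state proved 0.05 Å too long. How does the metal hold the alkene carbons along the way? In the first minimum Co3-C2 is 2.25 Å, at the saddle point 2.14 Å, in the second minimum 2.23 Å. At the transition state Co3-C5 is 2.08 Å, in the second minimum 1.96 Å, and C2-C5 runs from 1.36 Å through 1.40 Å at the saddle point to 1.50 Å. At the saddle point the angle Co3-H3-C2 comes to 86°, and at the saddle point the angle C5-Co3-H3 comes to 88°. What of the carbonyl at C1? Co3-C1 moves from 1.80 Å through 1.77 Å at the saddle to 1.78 Å. Where does the hydrogen finish? At the end H3 and C2 are held by Co3 in an agostic contact, which the drawing does not show.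

Two last points of care belong here. This is a single step of the cycle, from a complex treated as already formed. Forms with the ligands rearranged were not computed, and no other reactive group of the molecule was tried.

The drawing fixed which carbon ends on cobalt, and the calculation did not choose it.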